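The bonds to be made and broken stand in `CC(C)/[CH:7]=[S+:1]/[O-:5].O=C(C(F)(F)F)[CH:3]=[CH2:4]>>CC(C)[C@H:7]1[S:1][O:5][C@@H:3](C(=O)C(F)(F)F)[CH2:4]1`: C7-C4 and O5-C3 form, C7-S1 drops to a single bond, and C4-C3 drops to a single bond. As drawn, from left to right, this step is a 1,3-dipolar cycloaddition of a sulfine (a thiocarbonyl oxide) to an alkene. This sulfine has two forms, and this step starts from the one with the larger group on carbon across from the oxygen; its barrier and reaction energy count from that form alone. The sulfine `CC(C)/[CH:7]=[S+:1]/[O-:5]` is a chain of three atoms: C7 is joined by a double bond to S1, which carries a formal positive charge, and S1 is joined by a single bond to O5, which carries a formal negative charge. C7 also bears one hydrogen and an isopropyl group. In the alkene `[CH2:4]=[CH:3]C(=O)C(F)(F)F`, C4 is a methylene end with two hydrogens, while C3 bears one hydrogen and the trifluoroacetyl group, attached through its carbonyl carbon. The product `CC(C)[C@@H:7]1[CH2:4][C@H:3](C(=O)C(F)(F)F)[O:5][S:1]1` has a new five-membered ring and carries no formal charges. In it, C7 bears C4 beside its isopropyl group and hydrogen, C3 bears O5 beside its trifluoroacetyl group and hydrogen, and S1 has two single bonds, to C7 and O5. C7 and C3 are drawn as stereocentres. In this class two molecules meet at the saddle point; level, geometries and harmonic frequencies: B3LYP-D3(BJ)/def2-SVP, gas phase; both barriers count from the separated molecules. The transition state computed for this step is the endo one. To the electronic barrier is added the change in zero-point energy, the energy that a molecule's vibrations keep even at absolute zero. A correction of +1.5 kcal/mol leads from this step's barrier of 5.3 kcal/mol in electronic energy to 6.8 kcal/mol with zero-point energy. In the 491 steps counted for this class the median correction is +1.5 kcal/mol, four in five from +1.3 kcal/mol to +1.8 kcal/mol; this step's correction lies inside that range. The rule to carry over: electronic barrier plus 1.5 kcal/mol gives the barrier with zero-point energy, within 0.3 kcal/mol for at least four in five counted steps. Applied here the rule yields 6.8 kcal/mol, the calculation 6.8 kcal/mol; that leaves 0.0 kcal/mol, which is inside the margin. Oxidised sulfur needs a larger basis than def2-SVP. On the same geometries the more reliable ωB97M-V/def2-TZVP gives this step an electronic barrier of 18.3 kcal/mol.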